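What happens when this six-membered ring with two neighbouring nitrogens meets this substituted alkene, and how high is the climb?

Good question, and we can read a great deal before we touch a single number, so let us take it patiently. Here is the step as drawn: `[cH:3]1[cH:5][cH:8][n:7][n:1][cH:2]1.COC(=O)[C:11](NC(C)=O)=[CH2:9]>>COC(=O)[C@:11]1(NC(C)=O)[C@@H:2]2[CH:3]=[CH:5][C@@H:8]([N:7]=[N:1]2)[CH2:9]1`. Begin with the ring. C2 sits next to N1, C8 sits next to N7, and C3 and C5 stand between these two carbons. Now the alkene. C11 carries both the ester group and the acetamido group, while C9 is a bare methylene end. Two new bonds form, C8-C9 and C2-C11. C9-C11 drops to a single bond, and N7-N1 and C3-C5 each rise to a double bond, so N7 and N1 end up as a two-atom bridge in the product.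

As drawn, from left to right, this step is a Diels-Alder reaction of an azine with an alkene or allene.

Now let us see what someone would expect from the structures alone. The forecaster reasoned that the ring would lose its ring stabilization on the way up, so the barrier should be raised by that loss. The forecaster pictured C9 as the electron-rich terminal carbon and mistakenly singled out C8 as the most electrophilic ring position (C8 and C2 are equivalent by symmetry in the starting ring), so in its view C8-C9 should change before C2-C11. It judged that the path would pass through a single transition state and no intermediate, so the change should run in one stage. It expected the lost stabilization and the strength of the new bonds to balance, so the transition state should be central.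

Next we walk along the path, and two conventions come along with us. For everything that comes, energies are given in electronic energy at B3LYP-D3(BJ)/def2-SVP in the gas phase and a barrier is counted from the complex of the two partners, unless something else is named. Likewise, by bond order is meant the Wiberg bond order in the IAO basis, by charge the IAO charge.

Keep your eye on C8-C9 and C2-C11 from here on: once 3% of the stretch of the path in which the bonds change lies behind, the electronic energy at B3LYP-D3(BJ)/def2-SVP in the gas phase has come to 14.7 kcal/mol above the complex of the two partners; C8-C9 measures 2.46 Å (bond order 0.08), C2-C11 measures 2.81 Å (0.03).

Where does the transition state lie? The transition state lies at 48% of the stretch of the path in which the bonds change.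

And how high is it? The calculation assigns it a 36.3 kcal/mol barrier at ωB97M-V/def2-TZVP//B3LYP-D3(BJ)/def2-SVP in the gas phase, in electronic energy, above the complex of the two partners. Beside that stands a 33.1 kcal/mol barrier at B3LYP-D3(BJ)/def2-SVP in the gas phase, in electronic energy, above the complex of the two partners. The blind forecast of 28.0 kcal/mol for the barrier in electronic energy above the complex of the two partners at B3LYP-D3(BJ)/def2-SVP in the gas phase came out 5.1 kcal/mol too low.

How far have the forming bonds come at that point? The blind forecast that the transition state would be central holds: at the transition state the two forming bonds stand, on average, at 47% of their change in bond order; under 40% counts as early and over 60% as late, so it is central; the per cent of the stretch measures something else, the place on the way.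

Do C8-C9 and C2-C11 change together or one after the other? The blind forecast that C8-C9 would change before C2-C11 along the path holds: along the path C8-C9 changes before C2-C11. Bond by bond, C8-C9 reaches half of its change at 39% of the stretch of the path in which the bonds change, and C2-C11 reaches half of its change at 67% of that stretch.

Turning to the overall course of the change, the blind forecast that the path would run in one stage holds: along the path the bonds change in one stage.

Now look once more at C2-C11 and its partner C8-C9: once 73% of the stretch of the path in which the bonds change lies behind, the electronic energy at B3LYP-D3(BJ)/def2-SVP in the gas phase has come to 29.3 kcal/mol above the complex of the two partners; C8-C9 measures 1.63 Å (bond order 0.86), C2-C11 measures 2.11 Å (0.52).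

The path goes on beyond the point at 73% of that stretch: the energy there is still 15.4 kcal/mol above the minimum at the product end of the path. For the whole step, the calculation gives a 13.9 kcal/mol reaction energy at B3LYP-D3(BJ)/def2-SVP in the gas phase, in electronic energy, between the minima at the two ends of the path. For steps of this kind the more reliable ωB97M-V/def2-TZVP puts the reaction energy about 6 kcal/mol lower than B3LYP-D3(BJ)/def2-SVP does, which would make it about +8 kcal/mol for this step.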